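What does this terminal alkyne do with nitrous oxide, and how high is the barrier for it?

Start from the drawing, `[N-:6]=[N+:7]=[O:8].CCCC[C:1]#[CH:4]>>CCCC[c:1]1[o:8][n:7][n:6][cH:4]1`: a butyl chain sits on C1, a hydrogen on C4, and these two carbons are the ends of the triple bond. As drawn, from left to right, this step is a 1,3-dipolar cycloaddition of nitrous oxide to an alkyne. The alkyne is a straight chain of six carbons. Nitrous oxide is an open chain of three atoms that carries no substituent, with the formal negative charge on N6 at one end, the formal positive charge on N7 in the middle and O8 at the other end. O8-C1 forms on the carbon that bears the butyl chain, and N6-C4 forms in the same step on the carbon that bears the hydrogen. The product is a five-membered ring in the order C1, O8, N7, N6, C4.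

As its zero a barrier has the separated molecules; nothing was optimised in a solvent model: the gas-phase geometries are kept, and the energy in such a model is computed on them as they are; barriers are told in electronic energy, at B3LYP-D3(BJ)/def2-SVP. This step has a barrier of 22.7 kcal/mol in the gas phase and one of 23.6 kcal/mol in a conductor-like polarizable continuum model of toluene, and the shift is +0.9 kcal/mol. Taking the 99 counted steps of the class together, the barrier shifts by a median of +1.0 kcal/mol, in eight of ten steps by +0.8 kcal/mol to +1.3 kcal/mol; this step belongs to those counted and lies within that span. Turning to a further step of this class, add 1.0 kcal/mol to its barrier in the gas phase to estimate the one in the conductor-like model of toluene; the margin that goes with the estimate is 0.3 kcal/mol, the farthest that the span runs from its median; what the margin covers is the shift's spread among the counted steps, not a model's error. On the present step 22.7 kcal/mol plus 1.0 kcal/mol comes out at 23.7 kcal/mol, while the conductor-like model of toluene gives 23.6 kcal/mol; the two lie 0.1 kcal/mol apart, inside the margin; the barrier in the gas phase, left as it is, lies 0.9 kcal/mol from the value computed in the conductor-like model of toluene.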